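`C1C[C@H:1]2[N:6]=[N:5][C@@H:2]1[CH:8]=[N:3]2`

Two bridgehead carbons define this molecule. C1 bears one hydrogen, a methylene carbon, the azo nitrogen N6 and the imine nitrogen N3. C2 bears one hydrogen, a methylene carbon, the azo nitrogen N5 and the imine carbon C8. Three bridges therefore join C1 and C2: the azo unit, the imine unit and a pair of methylene carbons. The step as drawn is `C1C[C@H:1]2[N:6]=[N:5][C@@H:2]1[CH:8]=[N:3]2>>C1C[CH:1]=[N:3][CH:8]=[CH:2]1.[N:5]#[N:6]`.

As drawn, from left to right, this step is a retro-Diels-Alder loss of dinitrogen from the bicyclic adduct of an azine and an alkene.

The bonds that break are C2-N5 and N6-C1. In the drawn product C1-N3 rises to a double bond, C2-C8 rises to a double bond, N3-C8 drops to a single bond, and N5-N6 rises to a triple bond.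

From the structures one would expect a synchronous loss of dinitrogen in one concerted motion. The forecaster reasoned that the rigid bicyclic frame would hold the two breaking bonds in place and would allow no stepwise unzipping. It expected the developing azadiene to gain no conjugation early on the path. The forecaster judged that the imine group would not lower the barrier much. The forecaster concluded that a rigid bicyclic azoalkane of this type would give up dinitrogen only reluctantly, a mistaken view of the class, since such adducts with a second unsaturated bridge are known to lose it readily. The forecaster expected the new triple bond and the conjugation of the azadiene to carry the reaction downhill, and it reasoned that the loss of two carbon-nitrogen single bonds would stand against them.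

Any energy here needs a convention. Unless something else is named, an energy here is an electronic energy at ωB97M-V/def2-TZVP on geometries from B3LYP-D3(BJ)/def2-SVP in the gas phase, and a barrier is counted from the reactant at its lowest located minimum. For the saddle point of this step, the calculation arrives at an 11.4 kcal/mol barrier in electronic energy above the reactant at its lowest located minimum at ωB97M-V/def2-TZVP//B3LYP-D3(BJ)/def2-SVP in the gas phase. The blind forecast of 42.0 kcal/mol for the barrier in electronic energy above the reactant at its lowest located minimum at ωB97M-V/def2-TZVP//B3LYP-D3(BJ)/def2-SVP in the gas phase came out 30.6 kcal/mol too high.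

A second starting point can be named, and there the count stands at an 11.4 kcal/mol barrier in electronic energy above the minimum at the reactant end of the path at ωB97M-V/def2-TZVP//B3LYP-D3(BJ)/def2-SVP in the gas phase.

The next variation keeps the structures and changes the method: on the geometries optimised at B3LYP-D3(BJ)/def2-SVP, the saddle point's and those of the minima on both sides, the barrier in electronic energy above the reactant at its lowest located minimum in the gas phase comes to 7.7 kcal/mol at B3LYP-D3(BJ)/def2-SVP, 10.7 kcal/mol at PBE0-D3(BJ)/def2-TZVP, 11.8 kcal/mol at ωB97X-D/6-311+G(d,p), 12.7 kcal/mol at ωB97X-D/def2-SVP and 11.4 kcal/mol at ωB97M-V/def2-TZVP. Set against the level of the geometries, going from B3LYP-D3(BJ)/def2-SVP to PBE0-D3(BJ)/def2-TZVP//B3LYP-D3(BJ)/def2-SVP, in electronic energy in the gas phase, raises the barrier, counted from the reactant at its lowest located minimum, by 3.0 kcal/mol. A further comparison of this sort is that going from B3LYP-D3(BJ)/def2-SVP to ωB97X-D/6-311+G(d,p)//B3LYP-D3(BJ)/def2-SVP, in electronic energy in the gas phase, raises the barrier, counted from the reactant at its lowest located minimum, by 4.1 kcal/mol. The last of them is that going from B3LYP-D3(BJ)/def2-SVP to ωB97X-D/def2-SVP//B3LYP-D3(BJ)/def2-SVP, in electronic energy in the gas phase, raises the barrier, counted from the reactant at its lowest located minimum, by 5.0 kcal/mol.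

Continuum models of a solvent come at the end of this survey. Going from the gas phase to a conductor-like polarizable continuum model of toluene at B3LYP-D3(BJ)/def2-SVP, in electronic energy, raises the barrier, counted from the reactant at its lowest located minimum, by 1.1 kcal/mol, and going from the gas phase to the SMD (solvation model based on density) continuum model of toluene at B3LYP-D3(BJ)/def2-SVP, in electronic energy, raises the barrier, counted from the reactant at its lowest located minimum, by 1.2 kcal/mol. Going from the gas phase to a conductor-like polarizable continuum model of acetonitrile at B3LYP-D3(BJ)/def2-SVP, in electronic energy, raises the barrier, counted from the reactant at its lowest located minimum, by 1.9 kcal/mol, and going from the gas phase to the SMD (solvation model based on density) continuum model of acetonitrile at B3LYP-D3(BJ)/def2-SVP, in electronic energy, raises the barrier, counted from the reactant at its lowest located minimum, by 2.5 kcal/mol.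

The step leads on to dinitrogen and the six-membered ring `C1=CN=CCC1`. The path ends with a reaction energy of -34.7 kcal/mol in electronic energy between the minima at the two ends of the path at ωB97M-V/def2-TZVP//B3LYP-D3(BJ)/def2-SVP in the gas phase. The same path also shows a reaction energy of -32.7 kcal/mol in electronic energy between the minima at the two ends of the path at B3LYP-D3(BJ)/def2-SVP in the gas phase. The calculation also holds a reaction energy of -33.2 kcal/mol in electronic energy between the separate, relaxed molecules of the two sides at ωB97M-V/def2-TZVP//B3LYP-D3(BJ)/def2-SVP in the gas phase. The blind forecast of -22.0 kcal/mol for the reaction energy in electronic energy between the separate, relaxed molecules of the two sides at ωB97M-V/def2-TZVP//B3LYP-D3(BJ)/def2-SVP in the gas phase came out 11.2 kcal/mol too high.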